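`CC(C)(C)[C:2]#[N+:5][N-:8]C.FC(F)[C:4]#[CH:6]>>CC(C)(C)[c:2]1[n:5][n:8](C)[cH:6][c:4]1C(F)F`

`CC[C:2]#[N+:5][N-:8]C.FC(F)[C:4]#[CH:6]>>CC[c:2]1[n:5][n:8](C)[cH:6][c:4]1C(F)F`

The pair shown is made of two reactions of a single class: each time, from left to right as drawn, a 1,3-dipolar cycloaddition of a nitrile imine to an alkyne.

One group separates the two reactions: C2 bears a tert-butyl group in the tert-butyl member and an ethyl group in the ethyl member. The left-hand side of each reaction has two molecules. One is a nitrile imine, a chain of C2, N5 and N8 with a triple bond between C2 and N5, a formal positive charge on N5, a formal negative charge on N8 and a methyl group on N8. The other is an alkyne, with a triple bond between C4 and C6, a difluoromethyl group on C4 and a hydrogen on C6. The right-hand side of each reaction has one neutral molecule, built on a ring of five atoms: C2, N5, N8, C6 and C4. Two bonds are new in it, C2-C4 and N8-C6. The triple bonds C2-N5 and C4-C6 are gone, and each of those atom pairs remains linked as a ring bond. The formal charges on N5 and N8 are gone as well. On both sides the changed group sits directly on C2, an atom whose bonds change: at the end of the chain on the left-hand side, and on a ring carbon, one end of the new bond C2-C4, on the right-hand side.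

Lower means more negative or less positive, and a lower member is named only where the two differ by more than 1.0 kcal/mol; both reaction energies are defined alike: the difference between the separate, relaxed molecules of the two sides, with the left-hand side subtracted; gas phase and electronic energy are common to the four reaction energies; structures are not part of the comparison: reactants and products are those optimised at B3LYP-D3(BJ)/def2-SVP for both levels. The tert-butyl member has a reaction energy of -118.2 kcal/mol at B3LYP-D3(BJ)/def2-SVP, the ethyl member one of -118.8 kcal/mol, 0.6 kcal/mol from each other: no lower member is named. At B3LYP-D3(BJ)/def2-TZVP, -107.6 kcal/mol is computed as the reaction energy of the tert-butyl member, -109.3 kcal/mol as that of the ethyl member: the ethyl member is lower in reaction energy by 1.7 kcal/mol. Run the ethyl member's reaction forwards and the tert-butyl member's backwards, on paper: the energy of that exchange is the ethyl member's reaction energy less the tert-butyl member's. Putting B3LYP-D3(BJ)/def2-TZVP in place of B3LYP-D3(BJ)/def2-SVP shifts the tert-butyl member's reaction energy by +10.6 kcal/mol and the ethyl member's by +9.5 kcal/mol; that takes the difference from -0.6 kcal/mol to -1.7 kcal/mol: a change of 1.1 kcal/mol. For this class the count runs over 190 pairs, which draw on 199 reactions: the median sizes are 8.5 kcal/mol for the shift of a reaction energy and 0.5 kcal/mol for the change of a difference; in eight pairs out of ten the change stays at 0.8 kcal/mol or less; 136 pairs can be ranked at B3LYP-D3(BJ)/def2-SVP, and at B3LYP-D3(BJ)/def2-TZVP the ranking is unchanged in 128, reversed in none and lost, as too close, in 8; this pair is one of the pairs counted for the class. Given a further pair from this class, the difference at B3LYP-D3(BJ)/def2-TZVP can be put equal to the one at B3LYP-D3(BJ)/def2-SVP, a rule that is off by 0.8 kcal/mol or less eight times out of ten; the lower member stays the lower in 128 of 136 pairs that can be ranked; single reaction energies are shifted at least twice as much, 8.5 kcal/mol against 0.5 kcal/mol in the median; what is measured is the change of level, not the error of either level. Held against that rule, this pair's difference changes by 1.1 kcal/mol, outside the rule's 0.8 kcal/mol; the call is too close at B3LYP-D3(BJ)/def2-SVP; at B3LYP-D3(BJ)/def2-TZVP the lower reaction energy belongs to the ethyl member.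

How often such an estimate holds was counted on some computed cases of the class; for further cases it may hold less often.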